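`C[N:4](C)C.N#C[CH2:7][Br:2]`

Let us start with what is on the board. N4 carries three methyl groups, and C7 is a methylene carbon that bears Br2 and a cyano group. Here is the step as drawn: `C[N:4](C)C.N#C[CH2:7][Br:2]>>C[N+:4](C)(C)[CH2:7]C#N.[Br-:2]`. The step drawn here, read from left to right, is a Menshutkin reaction (an amine with an alkyl halide). Reading across the arrow, N4-C7 forms and C7-Br2 breaks; two neutral molecules go in, and a cation with four carbons on N4 comes out beside a bromide anion.

Now, we all say "the barrier" of a step like this as if there were one number. What does that word stand for here? From which point on the path do we count, and how far does the number move when we change the method and keep the structures? And where does the step end up once the saddle point is behind us? Let us take these in turn, and fix our terms before any energy goes on the board: energies are given in electronic energy at ωB97M-V/def2-TZVP//B3LYP-D3(BJ)/ma-def2-SVP (with p functions on hydrogen) in a conductor-like polarizable continuum model of acetonitrile, unless something else is named, and a barrier is counted from the separated molecules; the geometries were optimised in that medium too.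

With those terms, the saddle point of this step carries a barrier of 10.0 kcal/mol in electronic energy above the separated molecules at ωB97M-V/def2-TZVP//B3LYP-D3(BJ)/ma-def2-SVP (with p functions on hydrogen) in a conductor-like polarizable continuum model of acetonitrile. The separated molecules are one starting point. The two partners also form a complex at the reactant end of the path, and that minimum is a starting point of its own. From there the same saddle point has a barrier of 13.6 kcal/mol in electronic energy above the complex of the two partners at ωB97M-V/def2-TZVP//B3LYP-D3(BJ)/ma-def2-SVP (with p functions on hydrogen) in a conductor-like polarizable continuum model of acetonitrile. How far apart do the two zeros lie? Counted from the complex of the two partners the barrier in electronic energy at B3LYP-D3(BJ)/ma-def2-SVP (with p functions on hydrogen) in a conductor-like polarizable continuum model of acetonitrile is 4.9 kcal/mol higher than counted from the separated molecules. The depth of the complex is no sharp number here: in a double-zeta basis close partners borrow each other's basis functions, and that lowers both the complex and the transition state by a few kcal/mol against the separated molecules.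

Now the zero stays put and we turn to our second question, the method behind the energy. Let us write the values in a column, one line per level. With the saddle point and the minima on both sides kept as optimised at B3LYP-D3(BJ)/ma-def2-SVP (with p functions on hydrogen), the barrier in electronic energy above the separated molecules in a conductor-like polarizable continuum model of acetonitrile comes to 2.1 kcal/mol at B3LYP-D3(BJ)/ma-def2-SVP (with p functions on hydrogen), 3.0 kcal/mol at B3LYP-D3(BJ)/def2-TZVP, 8.6 kcal/mol at M06-2X/def2-TZVP, 10.0 kcal/mol at ωB97X-D/def2-TZVP and 10.0 kcal/mol at ωB97M-V/def2-TZVP. We leave the column on the board as it stands, with no ranking of its entries.

That leaves the last question, where the step leads. The path ends with a -25.7 kcal/mol reaction energy in electronic energy between the minima at the two ends of the path at ωB97M-V/def2-TZVP//B3LYP-D3(BJ)/ma-def2-SVP (with p functions on hydrogen) in a conductor-like polarizable continuum model of acetonitrile. We also have a -26.6 kcal/mol reaction energy in electronic energy between the minima at the two ends of the path at B3LYP-D3(BJ)/ma-def2-SVP (with p functions on hydrogen) in a conductor-like polarizable continuum model of acetonitrile.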